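The ring of four reacting atoms at the saddle point belongs to this reaction: `C=[C:6]=[N:7]/[C:2](N)=[CH:8]/C>>C=[C:6]1[N:7]=[C:2](N)[CH:8]1C`. A carbon-carbon bond forms, a carbon-nitrogen single bond becomes a double bond, a carbon-carbon double bond becomes a single bond and a carbon-nitrogen double bond becomes a single bond: this step and the other members of its class, steps that start from one molecule, taken from a public data set and computed anew, share this pattern of bonds. In the steps of one class the same bonds change and the same ones share an atom; the members have at most 10 non-hydrogen atoms.

The reactant is an open chain with no ring in it. At one end of the chain, a methylene carbon is joined by a double bond to C6, and C6 carries a second double bond to N7. C6 therefore has two double bonds and bears no hydrogen. N7 bears no hydrogen either, and a single bond links it to C2. C2 holds the amino group and a double bond to C8. C8 carries one hydrogen and a methyl group. Read along the chain, C6, N7, C2 and C8 stand in a row, with C6 and C8 at the two ends of that row and nothing joining them in the reactant. In the step, C8-C6 forms and links those two ends. C2-C8 drops to a single bond, C2-N7 rises to a double bond, and N7-C6 drops to a single bond. In the product a new ring holds C2, N7, C6 and C8, with the methylene carbon on C6 outside it, the amino group on C2, and the hydrogen and methyl group on C8, now a saturated carbon.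

The two barriers told here count from the minimum at the reactant end of the path; in this class one molecule passes through the saddle point; all at B3LYP-D3(BJ)/def2-SVP in the gas phase, the geometries and harmonic frequencies too. Zero-point energy is what a molecule's vibrations keep at absolute zero; a barrier takes in its change from starting point to saddle point. A correction of -0.4 kcal/mol leads from this step's barrier of 28.2 kcal/mol in electronic energy to 27.8 kcal/mol with zero-point energy. The class is counted over 190 steps: their median correction is -0.9 kcal/mol, and four in five of them fall between -1.7 kcal/mol and -0.4 kcal/mol; the step told here lies at the upper end of that range. The rule to carry over: electronic barrier less 0.9 kcal/mol gives the barrier with zero-point energy, within 0.8 kcal/mol for at least four in five counted steps. What the median correction gives here, 27.3 kcal/mol, misses the computed 27.8 kcal/mol by 0.5 kcal/mol: inside the margin.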